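What can be read off before anything is computed? Start with the two partners as drawn, the nitrile ylide `[CH:8]#[N+:6][CH2-:3]` and the enol ether `CC(C)O[CH:2]=[C:1](C)C`. In the ylide, C8 is a methine end triply bonded to N6, and C3 is a methylene end on the same nitrogen. The drawing puts the formal positive charge on N6 and the formal negative charge on C3. In the enol ether, C2 and C1 share the double bond. C2 carries one hydrogen and the isopropoxy oxygen, while C1 carries two methyl groups and no hydrogen.

Which bonds have to form? Two ends meet two ends, and there are two ways to pair them. Path 1 is `[CH:8]#[N+:6][CH2-:3].CC(C)O[CH:2]=[C:1](C)C>>CC(C)O[C@H:2]1[CH2:3][N:6]=[CH:8][C:1]1(C)C`. On this path C8-C1 forms and C3-C2 forms, placing the methine end on the dimethyl carbon and the methylene end on the oxygen-bearing carbon. Path 2 is `[CH:8]#[N+:6][CH2-:3].CC(C)O[CH:2]=[C:1](C)C>>CC(C)O[C@H:2]1[CH:8]=[N:6][CH2:3][C:1]1(C)C`. Here C8-C2 forms and C3-C1 forms, which swaps the two pairings. On either path C1-C2 drops to a single bond, and each product holds a five-membered ring with a carbon-nitrogen double bond.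

What could be guessed from this alone? The forecaster reasoned that the empty orbital of the ylide meeting the filled orbital of the alkene would decide the orientation. The forecaster judged that C8 would be the electrophilic end of the ylide and C3 the nucleophilic one, which is probably mistaken, as the nucleophilic end of a nitrile ylide is usually the nitrile carbon, here C8. The forecaster reasoned that the isopropoxy group would push electron density onto C1 and that the two methyl groups would add to it, but was probably mistaken about the methyl groups, which tend to push π density towards C2. In the forecaster's picture, C2 would then bear the positive character, next to the oxygen lone pair. On the forecaster's premises, path 1 should be the matched pairing, and path 2 should place like charges together. The forecaster expected that path 1 would have the clearly lower barrier, and it judged that the margin would be the one typical of a matched against a mismatched orientation.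

Unless something else is named, barriers are counted from the separated molecules and given in electronic energy, in the gas phase, at ωB97M-V/def2-TZVP//B3LYP-D3(BJ)/def2-SVP. Concerning the order of the two barriers, the blind forecast that path 1 would have the lower barrier does not hold: the barrier in electronic energy above the separated molecules at ωB97M-V/def2-TZVP//B3LYP-D3(BJ)/def2-SVP in the gas phase on path 1, 13.5 kcal/mol, is higher than that on path 2, 12.1 kcal/mol. On the size of the gap, the blind forecast of 5.0 kcal/mol for the gap by which path 1 would lie below the other, both barriers taken in electronic energy above the separated molecules at ωB97M-V/def2-TZVP//B3LYP-D3(BJ)/def2-SVP in the gas phase, came out 6.4 kcal/mol too large.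

Where does that leave the two paths? Path 2 is favoured over path 1, of the paths computed, and the barrier in electronic energy above the separated molecules at ωB97M-V/def2-TZVP//B3LYP-D3(BJ)/def2-SVP in the gas phase of path 2 lies 1.4 kcal/mol below that of path 1.

Two barrier heights leave open what the saddle points look like. To follow the forming bonds, a measure is needed: by bond order is meant the Wiberg bond order in the IAO basis, at B3LYP-D3(BJ)/def2-SVP.

Where do the two forming bonds stand on path 1? C3-C2 at the transition state of path 1, 2.50 Å, is longer than C8-C1, 2.33 Å. Does that difference in distance carry over to bond order? C8-C1 has made 26% of its change in bond order at the transition state of path 1, and C3-C2 has made 26% of its change in bond order. At the transition state of path 1, C8-C1 and C3-C2 are about equally far along.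

The same two questions go to path 2. C8-C2 at the transition state of path 2, 2.55 Å, is longer than C3-C1, 2.28 Å. C8-C2 has made 24% of its change in bond order at the transition state of path 2, and C3-C1 has made 31% of its change in bond order.

Does either saddle point sit close to its product? The transition state is early in both paths.

What of the products themselves, could they separate the paths? The reaction energy in electronic energy between the separate, relaxed molecules of the two sides at ωB97M-V/def2-TZVP//B3LYP-D3(BJ)/def2-SVP in the gas phase on path 1, -72.2 kcal/mol, and that on path 2, -71.4 kcal/mol, are about the same.

One check remains, on the level used for the geometries. The barrier in electronic energy above the separated molecules at B3LYP-D3(BJ)/def2-SVP in the gas phase on path 1, 10.6 kcal/mol, is higher than that on path 2, 9.0 kcal/mol.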